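Let us put the step on the board and read it from left to right: `COC(=O)[N:6]=[N+:9]=[N-:2].C=CC[CH:8]=[CH2:3]>>C=CC[C@H:8]1[N:6](C(=O)OC)[N:9]=[N:2][CH2:3]1`. The forecaster thought at once of the ester group on N6, which should pull electron density out of the azide and lower its empty orbital.

The step drawn here, read from left to right, is a 1,3-dipolar cycloaddition of an azide to an alkene. Partner A is `COC(=O)[N:6]=[N+:9]=[N-:2]`, which bears N2, N6 and N9, and partner B is `C=CC[CH:8]=[CH2:3]`, which bears C3 and C8. Let us take the drawn molecules atom by atom. In partner A the three nitrogens run in a chain from N6 through N9 to N2, and the ester group stands on N6. In partner B, C8 carries the allyl chain and C3 is the methylene end. Two bonds form, N6-C8 and N2-C3, and a ring of five atoms closes: N6, N9, N2, C3 and C8. On the drawing, C8-C3 drops to a single bond, and N6-N9 drops to a single bond as well.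

Back to the forecast. The forecaster reasoned that the filled orbital of the alkene would pair with the empty orbital of the azide. It reasoned that N2 should carry the larger coefficient in that accepting orbital, so N2-C3 should be the shorter of the two new contacts at the transition state. The forecaster expected N6-C8 to be the longer one, with a less electrophilic nitrogen at its end.

For the height of the barrier, the forecaster reasoned that the ester group should help somewhat, and that the unactivated alkene would give no such help. It expected the main cost to be the bending of the azide. The forecaster reasoned that forming two sigma bonds at the price of a pi bond and some pi character in the azide would make the step strongly exothermic. It concluded that the transition state should come early, with both new distances well above their final bond lengths.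

Now we turn to the calculation, and here the level is ωB97M-V/def2-TZVP//B3LYP-D3(BJ)/def2-SVP in the gas phase, the energies are given in electronic energy and a barrier is counted from the complex of the two partners, unless something else is named. What do the two contacts look like at the saddle point? The optimised structure has N2-C3 at 2.14 Å at the transition state. The forecast of 2.10 Å for N2-C3 proved 0.04 Å too short, which counts as a hit. The other new contact stands at N6-C8 at 2.21 Å. The forecast of 2.35 Å for N6-C8 proved 0.14 Å too long, which counts as a hit. For scale, we write beside them N6-C8 at 1.47 Å at the product end of the path and N2-C3 at 1.48 Å.

How high is the climb to that saddle point? The barrier in electronic energy above the complex of the two partners in the gas phase, always with the saddle point and the minima on both sides as optimised at B3LYP-D3(BJ)/def2-SVP, comes to 17.0 kcal/mol at B3LYP-D3(BJ)/def2-SVP, 18.8 kcal/mol at B3LYP-D3(BJ)/def2-TZVP, 21.7 kcal/mol at M06-2X/6-311+G(d,p), 23.1 kcal/mol at ωB97X-D/def2-TZVP and 21.8 kcal/mol at ωB97M-V/def2-TZVP. The blind forecast of 22.5 kcal/mol for the barrier in electronic energy above the complex of the two partners at ωB97M-V/def2-TZVP//B3LYP-D3(BJ)/def2-SVP in the gas phase proved 0.7 kcal/mol too high, which counts as a hit. For the whole step, the calculation has a reaction energy of -30.6 kcal/mol between the minima at the two ends of the path, in electronic energy at ωB97M-V/def2-TZVP//B3LYP-D3(BJ)/def2-SVP in the gas phase.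

Last question for the board: how far have the bonds come at the saddle point? Here the bond orders are of Wiberg's kind, in the IAO basis and the charges are IAO charges, at B3LYP-D3(BJ)/def2-SVP. The two new bonds appear as N6-C8 with a bond order of 0.27 at the transition state and N2-C3 with a bond order of 0.37. Among the bonds already present, we read N6-N9 with a bond order of 1.34, C8-C3 with a bond order of 1.56 and N9-N2 with a bond order of 2.15. N6-C8 has covered 29% of the way to its product bond order, and N2-C3 has covered 37% of the way to its product bond order. On average the two forming bonds stand at 33% of their change in bond order, and the computed structure has a synchronicity of 0.88 at the transition state. Along the path the bonds change in one stage. The blind forecast that the transition state would be early holds: the saddle point is early.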